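`C[Si](C)(C)C[C@@H:6]1[CH:8]=[CH:2][CH2:9][O:3][S@:7]1=O`

Let us draw the ring on the board and walk around it. C6 carries a trimethylsilylmethyl group and one hydrogen, and it is bonded to S7 and to C8. S7 carries an exocyclic oxygen as well as O3, so the sulfur stands between C6 and O3 in the ring. From O3 we reach C9, a methylene carbon, and from C9 we reach C2. C2 and C8 share the one carbon-carbon double bond of the ring, which closes back at C6. That walk passes through six ring atoms: C6, C8, C2, C9, O3 and S7. The silicon stands one carbon away from C6, outside the ring.

Now we write the step out in full: `C[Si](C)(C)C[C@@H:6]1[CH:8]=[CH:2][CH2:9][O:3][S@:7]1=O>>C[Si](C)(C)C/[CH:6]=[CH:8]/[CH:2]=[CH2:9].O=[S:7]=[O:3]`. As drawn, from left to right, this step is a retro-hetero-Diels-Alder loss of sulfur dioxide from a sultine to a diene. On the right-hand side stand two molecules, `[CH2:9]=[CH:2]/[CH:8]=[CH:6]/C[Si](C)(C)C` and `O=[S:7]=[O:3]`. Two bonds break as drawn, C6-S7 and C9-O3. We also read off that C6-C8 rises to a double bond, C2-C9 rises to a double bond, C8-C2 drops to a single bond and O3-S7 rises to a double bond. The trimethylsilylmethyl group stays on C6, and C9 becomes the methylene end of the diene. S7 leaves with O3 and the exocyclic oxygen as sulfur dioxide.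

We need two conventions on the board as we start along the path. The bond orders are of Wiberg's kind, in the IAO basis and the charges are IAO charges. Unless something else is named, an energy here is an electronic energy at B3LYP-D3(BJ)/def2-SVP in the gas phase, and a barrier is counted from the minimum at the reactant end of the path.

We put a finger on C6-S7 and C9-O3. In the calculation, at 26% of the stretch of the path in which the bonds change the electronic energy at B3LYP-D3(BJ)/def2-SVP in the gas phase is 10.5 kcal/mol above the minimum at the reactant end of the path, with C6-S7 at 2.27 Å (bond order 0.53), C9-O3 at 1.64 Å (0.76).

Where does the transition state lie? The transition state lies at 43% of the stretch of the path in which the bonds change. And how far have the bond changes come at that point? Judged by how far the bond changes have come at the transition state, 53% on average (under 40% early, over 60% late), the transition state is central; the per cent of the stretch says where it lies on the way, which is another measure. How high is the barrier? The calculation gives a barrier of 16.0 kcal/mol in electronic energy above the minimum at the reactant end of the path at B3LYP-D3(BJ)/def2-SVP in the gas phase. Next to it we write a barrier of 22.4 kcal/mol in electronic energy above the minimum at the reactant end of the path at ωB97M-V/def2-TZVP//B3LYP-D3(BJ)/def2-SVP in the gas phase. The path runs in one stage.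

We walk on along the path and return to C6-S7 and C9-O3. Along the computed path, at 98% of the stretch of the path in which the bonds change the electronic energy at B3LYP-D3(BJ)/def2-SVP in the gas phase is 5.7 kcal/mol above the minimum at the reactant end of the path, with C6-S7 at 2.69 Å (bond order 0.10), C9-O3 at 2.67 Å (0.05). The balance of the step is a reaction energy in electronic energy between the minima at the two ends of the path at B3LYP-D3(BJ)/def2-SVP in the gas phase that comes to 3.9 kcal/mol.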